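Question: in the rearrangement `C=[C:4](N)[CH2:7][C-:3]=[NH2+:5]>>C=[C:4](N)[C:3]([NH2:5])=[CH2:7]`, which bonds change, what does the saddle point look like, and how high is the barrier?

Read the reactant `C=[C:4](N)[CH2:7][C-:3]=[NH2+:5]` as drawn. C3 carries a formal negative charge and is double-bonded to N5, which carries the formal positive charge. C3 is also bonded to the methylene carbon C7. C7 is bonded to C4, and C4 bears an amino group and a terminal methylene group through a double bond. In the product `C=[C:4](N)[C:3]([NH2:5])=[CH2:7]`, C4 is bonded to C3. The new bond is C3-C4, which forms. The bond C4-C7 breaks. As drawn, C3-N5 drops to a single bond, and C3-C7 rises to a double bond. The reacting atoms C3, C4 and C7 form a ring of three atoms at the transition state.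

The forecaster reasoned that the amino group on C3 feeds its lone pair into the empty orbital there, and it thought that this would make C3 a reluctant partner for the migrating group. The forecaster argued that the migrating carbon's pi system could bridge C7 and C3, so the barrier should be eased compared with other shifts of this kind. The forecaster pictured C4 keeping hold of both carbons in the triangle, with the breaking bond expected to be the shorter of the two contacts. Because C3 was thought to accept poorly, the forecaster expected the breaking of C4-C7 to be further along than the making of C3-C4 at the saddle point.

The RGD1 data set reports no path followed from this saddle point at a DFT level; it assigned the saddle point to this reaction with a trained classifier. The saddle point and the energies are the set's: electronic energies at B3LYP-D3/TZVP in the gas phase, each side as the set optimised it. Ours, at B3LYP-D3(BJ)/def2-SVP on the set's geometries, are the bond orders (Wiberg, IAO basis) and the IAO charges.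

In the optimised triangle, C4-C7 at the transition state, 1.83 Å, is longer than C3-C4, 1.74 Å. The guess that the breaking bond would be the shorter of the two contacts did not hold. For the forming contact, the blind forecast of 1.85 Å for C3-C4 at the transition state was 0.11 Å too long, which counts as a hit. The forecast of 1.75 Å for C4-C7 was 0.08 Å too short, which counts as a hit. The bond orders say how far each has come: C3-C4 has made 61% of its change in bond order, and C4-C7 has made 46% of its change in bond order. Concerning these two bonds, the blind forecast that C4-C7 would be further along than C3-C4 at the transition state has the numbers leaning against it: they put C3-C4 ahead, though not by enough on every measure for a firm call. As to where the saddle point stands between the two sides, on average the two forming and breaking bonds stand at 53% of their change in bond order at the transition state, and this is a central transition state.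

Now the energies. The calculation finds a barrier above the reactant that comes to 41.3 kcal/mol. On this height, the blind forecast of 30.0 kcal/mol for the barrier was 11.3 kcal/mol too low. The two sides compare through a -33.6 kcal/mol reaction energy. The way back faces a 74.9 kcal/mol reverse barrier above the product.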